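I start with what sits on the reacting atoms. On one side stands a nitrile oxide, `[O-:3][N+:1]#[C:8]C(F)(F)F` in the trifluoromethyl member. Its chain runs C8, N1, O3. N1 carries the formal plus charge and O3 the formal minus charge. C8 carries the group that varies. On the other side stands the same alkene in all five, `[CH2:7]=[CH:2]COC`. C7 is its bare methylene end. C2 is the inner alkene carbon, and it carries the side chain with the ether oxygen. The whole step, drawn for that member, is `FC(F)(F)[C:8]#[N+:1][O-:3].COC[CH:2]=[CH2:7]>>COC[C@@H:2]1[O:3][N:1]=[C:8](C(F)(F)F)[CH2:7]1`.

Which bonds change? I read two forming bonds off the labels: C8-C7 and O3-C2. C7-C2 drops to a single bond. C8 and N1 stay joined, drawn with a triple bond in the reactant and a double bond in the product. The reacting atoms C8, N1, O3, C2 and C7 make a ring of five atoms at the transition state. In the product, C7 is a methylene between C8 and C2, and O3 links C2 to N1. I commit to that picture for all five.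

What differs? Only the group on C8. It sits directly on a reacting atom, two bonds from O3. I sort the members by the atom bonded to C8. The chloro member has a chlorine there. The other four have a carbon there. In the trifluoromethyl member that carbon carries three fluorines. In the vinyl member it belongs to a carbon-carbon double bond. In the isopropyl and cyclopropyl members it carries two carbons and one hydrogen. The cyclopropyl group ties those atoms into a ring of three.

The forecaster reasoned from these drawings alone. It reasoned that the empty orbital of the dipole and the filled orbital of the alkene would carry the main interaction. The forecaster argued that anything pulling electron density out of the nitrile oxide would lower the barrier. The trifluoromethyl group was expected to be the strongest withdrawer and to give the lowest barrier. The forecaster expected the chloro group second for its inductive pull and small size. The forecaster expected the vinyl group in the middle. It thought that conjugation would lower the empty orbital and that part of this conjugation would be lost as C8 pyramidalized, but that last premise is mistaken: C8 bends from linear to trigonal planar and does not pyramidalize. The forecaster judged the cyclopropyl group a weak donor that should put the barrier above the vinyl case. The isopropyl group should have the highest barrier of all, as a plain alkyl donor with two methyl branches beside the forming bond.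

Energies now. What follows is electronic energy at ωB97M-V/def2-TZVP on geometries from B3LYP-D3(BJ)/def2-SVP in the gas phase wherever nothing else is named, with each barrier counted from the separated molecules. I take the climb of each member in turn. The blind forecast that the barriers would rise in the order the trifluoromethyl member, the chloro member, the vinyl member, the cyclopropyl member and the isopropyl member does not hold: in rising order of the barrier in electronic energy above the separated molecules at ωB97M-V/def2-TZVP//B3LYP-D3(BJ)/def2-SVP in the gas phase: the chloro member, 9.0 kcal/mol; the trifluoromethyl member, 10.7 kcal/mol; the cyclopropyl member, 12.4 kcal/mol, and the isopropyl member, 12.7 kcal/mol, and the vinyl member, 13.0 kcal/mol, about the same. For the spread I note a range of 4.0 kcal/mol between the lowest and the highest value of the barrier in electronic energy above the separated molecules at ωB97M-V/def2-TZVP//B3LYP-D3(BJ)/def2-SVP in the gas phase in the series. Beside it stands a range of 4.4 kcal/mol between the lowest and the highest value of the barrier in electronic energy above the separated molecules at B3LYP-D3(BJ)/def2-SVP in the gas phase in the series.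

I want to know what else moves from member to member. I begin with the whole step, from the separate molecules to the product. In rising order of the reaction energy in electronic energy between the separate, relaxed molecules of the two sides at ωB97M-V/def2-TZVP//B3LYP-D3(BJ)/def2-SVP in the gas phase: the chloro member, -63.7 kcal/mol; the trifluoromethyl member, -58.0 kcal/mol; the vinyl member, -53.3 kcal/mol; the isopropyl member, -51.7 kcal/mol, and the cyclopropyl member, -51.0 kcal/mol, about the same. Does the reaction energy go along with the barrier here? Among the five members, in every pair that differs in both, the lower barrier in electronic energy above the separated molecules at ωB97M-V/def2-TZVP//B3LYP-D3(BJ)/def2-SVP in the gas phase goes with the lower reaction energy between the separate, relaxed molecules of the two sides.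

I move to the transition state itself. Bond orders are Wiberg bond orders in the IAO basis and charges are IAO charges, at B3LYP-D3(BJ)/def2-SVP. The transition state is early in all five members. I want the two forming bonds in one view, one member at a time. In the chloro member, C8-C7 stands at 25% of its change in bond order at the transition state of the chloro member, and O3-C2 stands at 18% of its change in bond order. In the trifluoromethyl member, C8-C7 stands at 28% of its change in bond order at the transition state of the trifluoromethyl member, and O3-C2 stands at 19% of its change in bond order. In the vinyl member, C8-C7 stands at 30% of its change in bond order at the transition state of the vinyl member, and O3-C2 stands at 21% of its change in bond order.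

I stay with the bond at the group-bearing carbon and switch to distances. The optimised structures have a C8-C7 distance of 2.25 Å at the transition state of the chloro member, a C8-C7 distance of 2.22 Å at the transition state of the trifluoromethyl member and a C8-C7 distance of 2.21 Å at the transition state of the cyclopropyl member. Beside these stand a C8-C7 distance of 2.20 Å at the transition state of the isopropyl member and a C8-C7 distance of 2.18 Å at the transition state of the vinyl member. Does the C8-C7 distance at the transition state go along with the barrier? Among the five members, in every pair that differs in both, the lower barrier in electronic energy above the separated molecules at ωB97M-V/def2-TZVP//B3LYP-D3(BJ)/def2-SVP in the gas phase goes with the longer C8-C7 distance at the transition state; in three further pairs the barrier differs though that distance does not.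

Now the charges, starting on the alkene carbons. The chloro member has C7 with a charge of -0.30 e at the transition state of the chloro member and C2 with a charge of -0.12 e. The isopropyl member has C7 with a charge of -0.31 e at the transition state of the isopropyl member and C2 with a charge of -0.11 e. I cross to the oxygen of the dipole. In rising order of the charge on O3 at the transition state: the isopropyl member, -0.34 e, and the cyclopropyl member, -0.33 e, and the chloro member, -0.32 e, and the vinyl member, -0.32 e, about the same; the trifluoromethyl member, -0.29 e. I end on the atom that carries the group. In rising order of the charge on C8 at the transition state: the chloro member, -0.06 e, and the trifluoromethyl member, -0.05 e, about the same; the cyclopropyl member, 0.03 e, and the isopropyl member, 0.03 e, and the vinyl member, 0.04 e, about the same. Does the charge on C8 go along with the barrier? Among the five members, in every pair that differs in both, the lower barrier in electronic energy above the separated molecules at ωB97M-V/def2-TZVP//B3LYP-D3(BJ)/def2-SVP in the gas phase goes with the more negative charge on C8 at the transition state; in one further pair the barrier differs though that charge does not.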